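`[H]/N=C1/C(C)(C)[CH2:8][O:7]1`

Two methyl groups sit on the ring carbon next to C8, and O7 links C8 to the carbon that bears the imine group, in the step `[H]/N=C1/C(C)(C)[CH2:8][O:7]1>>[H]/N=C1/C(C)(C)[C-:8]=[O+:7]1.[H][H]`. In this step a hydrogen-hydrogen bond forms, two carbon-hydrogen bonds break and a carbon-oxygen single bond becomes a double bond; the steps of its class, steps that start from one molecule, taken from two public data sets and computed anew, all share this pattern of bonds between the same elements. The class takes in which changing bonds share an atom and leaves out all else in a structure; in size the members go up to 8 non-hydrogen atoms. The reactant `[H]/N=C1\[O:7][CH2:8]C1(C)C` is a neutral molecule with a four-membered ring of three carbons and one oxygen. Outside the ring, the imine carbon carries a double bond to a nitrogen that bears one hydrogen. The dimethyl carbon bears no hydrogen and stands between C8 and the imine carbon. C8 is the ring's methylene carbon, with four neighbours as drawn: H8a, H8b, O7 and the dimethyl carbon. Both hydrogens that react stand on this one carbon. C8-H8a and C8-H8b break, and H8a-H8b forms, which gives the hydrogen molecule `[H][H]`. One molecule thus ends as two. C8-O7 rises to a double bond in `[H]/N=C1\[O+:7]=[C-:8]C1(C)C`, where C8 now bears no hydrogen and a formal negative charge, and O7 bears a formal positive charge. At the saddle point, C8, H8a and H8b form a ring of three atoms, and O7 lies outside it. On geometries from B3LYP-D3(BJ)/def2-SVP throughout: electronic energies in the gas phase, with barriers from the minimum at the reactant end of the path. +3.0 kcal/mol: by so much this step's barrier moves from B3LYP-D3(BJ)/def2-SVP, 95.6 kcal/mol, to ωB97M-V/def2-TZVP, 98.6 kcal/mol. Eight of ten of the 76 steps of its class computed alike show a move between +2.7 kcal/mol and +4.7 kcal/mol, with a median of +3.7 kcal/mol: this step lies inside that span. The barrier at ωB97M-V/def2-TZVP of a next step computed alike is estimated by its barrier at B3LYP-D3(BJ)/def2-SVP with the class's median added, give or take 1.0 kcal/mol: it held in eight of ten or more of these steps. For this step the sum of 95.6 kcal/mol and the median is 99.3 kcal/mol; the barrier at ωB97M-V/def2-TZVP is 98.6 kcal/mol, 0.7 kcal/mol away, within the allowance; without the median the distance is 3.0 kcal/mol. The 76 steps counted include this step.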